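`[H]/[N:9]=[CH:3]/C.N=[C:1]=[CH:7][CH3:8]`

Let us begin with the bookkeeping of bonds, and you can check every item on the drawn structures. C3-C1 forms. N9-H8 forms. C8-H8 breaks. Written out with its labels, the reaction is `[H]/[N:9]=[CH:3]/C.N=[C:1]=[CH:7][CH3:8]>>[H]/N=[C:1](/[CH:7]=[CH2:8])[CH:3](C)[NH2:9]`.

Who brings what? The imine `[H]/[N:9]=[CH:3]/C` brings C3 and N9, joined by a double bond. Its partner `N=[C:1]=[CH:7][CH3:8]` brings C1, C7 and the methyl carbon C8, which carries H8. In the product `[H]/N=[C:1](/[CH:7]=[CH2:8])[CH:3](C)[NH2:9]`, the former H8 sits on N9, and C3 is joined to C1. The drawing tells you what happens around these three events. C3-N9 drops to a single bond. C1-C7 drops to a single bond. C7-C8 rises to a double bond.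

How many atoms take part? Count them: C1, C7, C8, H8, N9, C3. At the saddle point these reacting atoms form a ring of six atoms.

Now the questions that are open. How high is the barrier of this step? And how does the number move when the level of theory changes? Before any energy you need the convention: unless something else is named, an energy here is an electronic energy at B3LYP-D3(BJ)/def2-SVP in the gas phase, and a barrier is counted from the separated molecules. The saddle point and the minima on both sides were optimised at B3LYP-D3(BJ)/def2-SVP, and every other level is a single point on those structures.

At the geometry's own level the calculation gives a barrier of 29.1 kcal/mol in electronic energy above the separated molecules at B3LYP-D3(BJ)/def2-SVP in the gas phase.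

What comes next? Keep functional and basis set, and take the level of closely related name. There the calculation gives a barrier of 35.9 kcal/mol in electronic energy above the separated molecules at B3LYP/def2-SVP//B3LYP-D3(BJ)/def2-SVP in the gas phase. As for the shift, going from B3LYP-D3(BJ)/def2-SVP to B3LYP/def2-SVP//B3LYP-D3(BJ)/def2-SVP, in electronic energy in the gas phase, raises the barrier, counted from the separated molecules, by 6.7 kcal/mol.

Now change both functional and basis set. The calculation gives a barrier of 37.8 kcal/mol in electronic energy above the separated molecules at M06-2X/def2-TZVP//B3LYP-D3(BJ)/def2-SVP in the gas phase. Against the starting level, going from B3LYP-D3(BJ)/def2-SVP to M06-2X/def2-TZVP//B3LYP-D3(BJ)/def2-SVP, in electronic energy in the gas phase, raises the barrier, counted from the separated molecules, by 8.6 kcal/mol.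

One functional remains, in the same basis set as the one just used. For it the calculation gives a barrier of 39.4 kcal/mol in electronic energy above the separated molecules at ωB97M-V/def2-TZVP//B3LYP-D3(BJ)/def2-SVP in the gas phase. And the shift, once again: going from B3LYP-D3(BJ)/def2-SVP to ωB97M-V/def2-TZVP//B3LYP-D3(BJ)/def2-SVP, in electronic energy in the gas phase, raises the barrier, counted from the separated molecules, by 10.2 kcal/mol.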